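Which bonds change in the step `O[C@H:1]1[C@H:8]2[C@H]3C[C@@H:6]1[N:7]32>>O/[CH:1]=[CH:8]/[C@H]1C[CH:6]=[N:7]1`, and what barrier does the calculation give for it?

No new bond has to be made between separate atoms: C1-C6 and C8-N7 break, C1-C8 rises to a double bond, and C6-N7 rises to a double bond.

The steps of its class are taken from two public data sets and computed anew: those in which the same pattern of bonds between the same elements forms, breaks and changes in order.

The reactant is a neutral, saturated tricyclic amine whose skeleton holds five carbons and one nitrogen, with a hydroxyl group as its one substituent. C1 bears that hydroxyl group and one hydrogen, and it is joined to C6 and C8. C8 bears one hydrogen and is joined to C1, N7 and an unlabelled methine carbon. C6 bears one hydrogen and is joined to C1, N7 and the skeleton's one methylene group. That methylene group links C6 to the methine carbon, which is also bonded to N7 and C8. N7 bears no hydrogen and has three carbon neighbours, so it is a tertiary amine nitrogen. C8, N7 and the methine carbon make up a three-membered ring, and this ring opens when C8-N7 breaks. N7, C6, the methylene carbon and the methine carbon make up a four-membered ring, which stays in the product. One molecule goes in and one comes out, with the same atoms and no formal charge on either side. The product is a cyclic imine with an enol side chain: the hydroxyl group now stands on a carbon of a carbon-carbon double bond, and N7 has two neighbours, with a double bond to C6.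

Electronic energies in the gas phase, barriers from the minimum at the reactant end of the path; both levels on geometries from B3LYP-D3(BJ)/def2-SVP.

The barrier of this step: 44.8 kcal/mol at B3LYP/def2-SVP; 44.7 kcal/mol at B3LYP-D3(BJ)/def2-SVP; the move, -0.1 kcal/mol.

Over 85 steps of the class, computed alike, that change has a median of -0.5 kcal/mol; its middle eight tenths run from -0.8 kcal/mol to +0.1 kcal/mol: this step lies inside that span.

Between B3LYP/def2-SVP and B3LYP-D3(BJ)/def2-SVP the class's median move is small, -0.5 kcal/mol: on a next step of this class computed alike it is the allowance that counts: 0.6 kcal/mol around the barrier at B3LYP/def2-SVP with the median added, as in eight of ten or more of these steps.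

This step's own sum, 44.3 kcal/mol, misses its barrier at B3LYP-D3(BJ)/def2-SVP by 0.4 kcal/mol: within the allowance; taken as it is, the barrier at B3LYP/def2-SVP misses that at B3LYP-D3(BJ)/def2-SVP by 0.1 kcal/mol; this step is one of the 85 steps counted.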